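Take the drawing and start with the groups around the reacting atoms: `CC[C:3]1=[C:5](C(=O)OC)[C@:10]2(C)[N:6]=[N:8][C@H:7]1[N:1]=[N:9]2>>CC[c:3]1[cH:7][n:8][n:6][c:10](C)[c:5]1C(=O)OC.[N:1]#[N:9]`. C10 carries a methyl group and C7 a hydrogen; next to them, C5 carries the methyl ester group and C3 an ethyl group. The step drawn here, read from left to right, is a retro-Diels-Alder loss of dinitrogen from the bicyclic adduct of an azine and an alkyne.

What is the molecule on the left? You are looking at a bicycle with C10 and C7 as its two bridgeheads, spanned by three bridges of two atoms each: the carbons C5 and C3, the nitrogens N6 and N8, and the nitrogens N9 and N1. Each bridge is drawn with a double bond. C10 and C7 are the two stereocentres of this molecule, and the molecules on the right have none.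

And what stands on the right? You get two molecules. One is a pyridazine, whose six ring atoms are the two bridgeheads and the carbon and nitrogen bridges, already joined in that order on the left. The other is dinitrogen, built from N1 and N9.

Which bonds are gone? C10-N9 breaks, and N1-C7 breaks. Which bonds are new? Between atoms that were apart on the left, none forms. What you can read off instead is a change of drawn order. N9-N1, double on the left, is the triple bond of dinitrogen. C10-N6, C10-C5, C7-N8 and C7-C3, all single on the left, each gain double-bond character as bonds of the pyridazine ring. N8-N6 and C5-C3 are localised double bonds on the left and ring bonds of the pyridazine on the right.

For both reaction energies the reactant side's energy is taken off the product side's: a difference between the separate, relaxed molecules of the two sides; energies, geometries and harmonic frequencies alike come from B3LYP-D3(BJ)/def2-SVP, gas phase; in this class one molecule becomes two. A correction of -2.5 kcal/mol leads from this step's reaction energy of -55.9 kcal/mol in electronic energy to -58.4 kcal/mol with zero-point energy. Every vibration keeps some energy even at absolute zero, its zero-point energy, and the correction is the change of that energy; two molecules made from one have fewer vibrations together than the one had. Over 8,900 computed steps of every class in which one molecule becomes two (up to 27 non-hydrogen atoms), the median correction is -3.7 kcal/mol, four in five from -5.0 kcal/mol to -2.4 kcal/mol; so the rule by the count of molecules reads, for a step of no known class: its electronic reaction energy less 3.7 kcal/mol, with 1.3 kcal/mol as the margin. Among 54 counted steps of this class the median correction is -2.4 kcal/mol; -2.5 kcal/mol to -2.2 kcal/mol holds four in five; this step lies at the lower end of that range. The reaction energy with zero-point energy of a further step of this class is estimated as its electronic reaction energy less 2.4 kcal/mol, the margin being 0.2 kcal/mol (how far that range reaches from its median: at least four in five of the counted steps stay within that margin); a margin here is on the correction alone, not on the reaction energy's own accuracy. Here the rule by the count of molecules yields -59.6 kcal/mol and the calculation -58.4 kcal/mol: a gap of 1.2 kcal/mol, inside that rule's margin of 1.3 kcal/mol. With the class known, -55.9 kcal/mol less 2.4 kcal/mol comes to -58.3 kcal/mol, which leaves 0.1 kcal/mol to the computed -58.4 kcal/mol, inside the class's margin of 0.2 kcal/mol; on this step the class's rule is the closer of the two.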